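Notes to self on the fragmentation of `CN[CH:6]([OH:7])[CH2:5][CH:1]=[O:9]` into `[CH2:5]=[CH:1][OH:9]` and `CN[CH:6]=[O:7]`. On seeing the structures, the forecaster thought of a cyclic fragmentation in which everything would happen in a single pass. The atoms to keep in view are O7, C6, C5, C1, O9 and H7, which make up a ring of six. Written with labels, the reaction is `CN[CH:6]([OH:7])[CH2:5][CH:1]=[O:9]>>[OH:9][CH:1]=[CH2:5].CN[CH:6]=[O:7]`.

What the drawn structures demand is plain bookkeeping. O9-H7 forms. O7-H7 breaks. C5-C6 breaks. C6-O7 rises to a double bond, C1-C5 rises to a double bond, and C1-O9 drops to a single bond. H7 ends up on the aldehyde oxygen, and the carbon chain is cut between the methylene carbon and the carbon that bears the hydroxyl group and the nitrogen.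

Now the forecaster's reasoning toward its guesses. The forecaster reasoned that the nitrogen on C6 would stabilise the carbonyl group growing there, and it thought that this should bring the barrier down. The forecaster argued that O9 should take up the hydrogen readily. Against that, the forecaster reasoned that a sigma bond between heavy atoms would have to break while six atoms reorganise in one step, so the barrier was expected to stay appreciable. For the geometry, the forecaster pictured H7 roughly midway between the two oxygens, with the donor bond O7-H7 expected to be stretched and the new bond O9-H7 expected to be the somewhat longer of the two. The forecaster assumed that the reaction should be close to thermoneutral, so it expected a transition state near the middle of the path.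

On to the calculation, geometry first. The saddle point has the reacting atoms in the six-membered ring, and the calculation gives a single imaginary frequency of 649i cm-1. For the donor bond, the starting value is O7-H7 at 0.97 Å at the reactant end of the path. At the saddle point the calculation gives O7-H7 at 1.10 Å at the transition state. On that length: the forecast of 1.18 Å for O7-H7 is 0.08 Å longer than the calculated value and counts as a hit. For the new bond to H7 the calculation gives O9-H7 at 1.34 Å. On that length: the forecast of 1.26 Å for O9-H7 is 0.08 Å shorter than the calculated value and counts as a hit. The carbon-carbon bond is the third one to note: the calculation gives C5-C6 at 1.57 Å at the reactant end of the path and C5-C6 at 2.17 Å at the transition state.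

Next question for these notes: how high is the climb? A word on conventions: the level is ωB97M-V/def2-TZVP//B3LYP-D3(BJ)/def2-SVP in the gas phase and the energies are given in electronic energy, unless something else is named; a barrier is counted from the minimum at the reactant end of the path. The calculation gives a barrier in electronic energy above the minimum at the reactant end of the path at ωB97M-V/def2-TZVP//B3LYP-D3(BJ)/def2-SVP in the gas phase that comes to 23.6 kcal/mol. On the barrier: the blind forecast of 33.0 kcal/mol for the barrier in electronic energy above the minimum at the reactant end of the path at ωB97M-V/def2-TZVP//B3LYP-D3(BJ)/def2-SVP in the gas phase lies 9.4 kcal/mol over the calculated value. For the whole step the calculation gives a -6.8 kcal/mol reaction energy in electronic energy between the minima at the two ends of the path at ωB97M-V/def2-TZVP//B3LYP-D3(BJ)/def2-SVP in the gas phase.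

Last question: how far have the bonds come at the saddle point? For what follows, the bond orders are of Wiberg's kind, in the IAO basis and the charges are IAO charges, at B3LYP-D3(BJ)/def2-SVP. By the calculation, O9-H7 has covered 36% of the way to its product bond order at the transition state, and O7-H7 has covered 37% of the way to its product bond order. For the cut in the chain, C5-C6 has covered 59% of the way to its product bond order. By the same count, on average the three forming and breaking bonds stand at 44% of their change in bond order. On where the saddle point lies: the blind forecast that the transition state would be central holds: the saddle point is central.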